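Question: for the rearrangement `C=[CH:2][C:6]1(N)[O:7][CH:3]1[CH:8]=[C:5]=O>>C=[CH:2][C:5](=O)/[CH:8]=[CH:3]\[C:6](N)=[O:7]`, how high is the barrier, how long are C5-C2 and C6-C2 at the saddle point, and where on the way from reactant to product does the transition state stand?

The forecaster could see the drawn structures, the list of bonds that change, and the level and medium asked for; it could see no energy, no length and no bond order. The structures themselves say a good deal. The reactant `C=[CH:2][C:6]1(N)[O:7][CH:3]1[CH:8]=[C:5]=O` holds a ring of three atoms, C6, O7 and C3. C6 bears an amino group and a vinyl group, the latter attached through C2. C3 bears the chain that runs through C8 to the ketene carbon C5. In the product `C=[CH:2][C:5](=O)/[CH:8]=[CH:3]\[C:6](N)=[O:7]` the small ring is gone. The vinyl group stands on C5, C6 and O7 make up the carbonyl of an amide, a double bond joins C3 and C8, and C5-C8 has dropped from a double to a single bond. So C5-C2 forms, C6-C2 breaks and C3-O7 breaks, and the reacting atoms C2, C6, O7, C3, C8 and C5 close a ring of six atoms at the transition state.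

The forecaster reasoned that a lone pair on O7 would push toward C6 and expel C2. It thought that the amino group would support the developing carbonyl at C6, and that the ketene carbon would readily accept the migrating carbon. The forecaster argued that the loss of two sigma bonds against one new bond, and the swing of the migrating group across to C5, should cost energy, while the amino group and the ketene should keep that cost in check. It reasoned that a strongly energy-releasing step should have a new bond that is still long, and that C6-C2 would be stretched without being gone. From one bond partly broken and one bond partly made the forecaster concluded that the transition state would be central.

Now the geometry of the saddle point, beginning with the new bond. The optimised structure has C5-C2 measuring 2.00 Å at the transition state, against C5-C2 measuring 1.48 Å at the product end of the path. The blind forecast of 2.20 Å for C5-C2 at the transition state is 0.20 Å longer than the calculated value. The bond that releases the vinyl group comes next: the calculation finds C6-C2 measuring 1.49 Å at the reactant end of the path and C6-C2 measuring 1.62 Å at the transition state. On this second distance, the forecast of 2.05 Å for C6-C2 is 0.43 Å longer than the calculated value. The third bond is the one of the small ring, with C3-O7 measuring 1.43 Å at the reactant end of the path and C3-O7 measuring 2.17 Å at the transition state.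

How far has each bond come? Here by bond order is meant the Wiberg bond order in the IAO basis, by charge the IAO charge, at B3LYP-D3(BJ)/def2-SVP. By that count C3-O7 has made 78% of its change in bond order at the transition state, while C5-C2 has made 37% of its change in bond order and C6-C2 has made 19% of its change in bond order. In the computed structure on average the three forming and breaking bonds stand at 44% of their change in bond order. As to the place of the saddle point between the two ends, the blind forecast that the transition state would be central holds: the transition state is central.

What remains is the height of the climb. For the energies, what follows is electronic energy at ωB97M-V/def2-TZVP on geometries from B3LYP-D3(BJ)/def2-SVP in the gas phase wherever nothing else is named, with each barrier counted from the minimum at the reactant end of the path. The step ends with a -35.6 kcal/mol reaction energy in electronic energy between the minima at the two ends of the path at ωB97M-V/def2-TZVP//B3LYP-D3(BJ)/def2-SVP in the gas phase. Two other functionals were applied to the same structures, and they yield a 37.8 kcal/mol barrier in electronic energy above the minimum at the reactant end of the path at B3LYP-D3(BJ)/def2-SVP in the gas phase and a 49.5 kcal/mol barrier in electronic energy above the minimum at the reactant end of the path at M06-2X/def2-TZVP//B3LYP-D3(BJ)/def2-SVP in the gas phase. The value that answers the question is a 45.9 kcal/mol barrier in electronic energy above the minimum at the reactant end of the path at ωB97M-V/def2-TZVP//B3LYP-D3(BJ)/def2-SVP in the gas phase. The blind forecast of 27.0 kcal/mol for the barrier in electronic energy above the minimum at the reactant end of the path at ωB97M-V/def2-TZVP//B3LYP-D3(BJ)/def2-SVP in the gas phase lies 18.9 kcal/mol under the calculated value.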